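The bonds to be made and broken are named by the atom labels of the reaction `O=c1o[cH:9][cH:6][cH:2][c:8]1C(F)(F)F.c1coc([C:7]#[CH:3])c1>>O=C1O[C@@H:9]2[CH:6]=[CH:2][C@@:8]1(C(F)(F)F)[CH:3]=[C:7]2c1ccco1`. As drawn, from left to right, this step is a Diels-Alder reaction of a 2-pyrone with an alkyne. The pyrone `O=c1o[cH:9][cH:6][cH:2][c:8]1C(F)(F)F` is a six-membered ring of five carbon atoms and one oxygen atom. The ring oxygen links the carbonyl carbon to C9, and C9, C6 and C2 each carry one hydrogen. C8 stands between C2 and the carbonyl carbon and bears the trifluoromethyl group. The alkyne `[CH:3]#[C:7]c1ccco1` has a terminal carbon, C3, with one hydrogen; its other carbon, C7, is attached to a furan ring at the carbon next to the furan oxygen. Two bonds form: C8-C3 joins the carbon bearing the trifluoromethyl group to the terminal alkyne carbon, and C9-C7 joins the ring carbon bearing oxygen to the alkyne carbon bearing the furan ring. The drawing marks no bond as breaking. C3-C7, a triple bond in the alkyne, is a double bond in the product `O=C1O[C@@H:9]2[CH:6]=[CH:2][C@@:8]1(C(F)(F)F)[CH:3]=[C:7]2c1ccco1`. In the pyrone ring, C8-C2 and C6-C9 are drawn double; each drops to a single bond, and C2-C6 rises to a double bond. C8 and C9 are the bridgeheads of the product, a bicyclic lactone. Three bridges connect them: C2 with C6, C3 with C7, and the carbonyl carbon with the ring oxygen. Barriers are told in electronic energy, at B3LYP-D3(BJ)/def2-SVP; nothing was optimised in a solvent model: the gas-phase geometries are kept, and the energy in such a model is computed on them as they are; every barrier is taken from the separated molecules. The barrier of this step is 15.9 kcal/mol in the gas phase, 18.6 kcal/mol in a conductor-like polarizable continuum model of acetonitrile: the change of medium shifts the barrier by +2.7 kcal/mol. With 389 steps of this class counted, eight of ten shifts lie from +0.4 kcal/mol to +2.2 kcal/mol, around a median of +1.3 kcal/mol; this step belongs to those counted and lies above that span. With a further step of the class in view, add 1.3 kcal/mol to its barrier in the gas phase to estimate the one in the conductor-like model of acetonitrile; the margin that goes with the estimate is 0.9 kcal/mol (so far does the span reach from its median); no error of a continuum model is in that margin, only the spread of the shift; the margin of this class is larger than half of its median shift (0.9 kcal/mol against 1.3 kcal/mol): in eight of ten counted steps the barrier shifts the same way, by +0.4 kcal/mol at one end and +2.2 kcal/mol at the other. Carried out on this step, the rule gives 15.9 kcal/mol plus 1.3 kcal/mol, that is 17.2 kcal/mol; computed in the conductor-like model of acetonitrile, the barrier is 18.6 kcal/mol, and that leaves 1.4 kcal/mol, outside the margin; had nothing been added, 2.7 kcal/mol would lie between the two.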